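The first thought on seeing the structures goes to the acid proton and the imine nitrogen: `c1c(ccc(c1)Cl)-c1ncccc1/[CH:1]=[N:4]/c1ccc(cc1)F.[OH:2][C:7](=O)[C@H]1[N:9]([C:5]2CCOC[CH:11]=2)CCC1>>[C@H:1]([NH:4]c1ccc(F)cc1)(c1cccnc1-c1ccc(cc1)Cl)[C@@H:11]1COCC/[C:5]1=[N+:9]1/CCC[C@H]1[C:7]([O-:2])=O`. The change drawn is an addition of a proline enamine to an imine.

The substrate holds N4 and C1 as its imine pair, with a fluorophenyl group on N4 and a pyridine ring on C1. The pyranone proline enamine holds the double bond C5-C11, with N9 on C5, and its acid group joins O2 and H2 to C7. C1-C11 and N4-H2 form, and H2-O2 breaks. C5-C11 becomes single, N4-C1 turns into a single bond, and N9-C5 turns into a double bond. The product as drawn carries a positive charge on N9 and a negative charge on O2.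

The forecaster pictured one concerted, asynchronous, cyclic transition state. It reasoned that the imine would be fairly electrophilic because of its electron-poor pyridine ring. The forecaster argued that the imine would stay unreactive without the acid, and that this internal help would hold the barrier down. In the gas phase the developing charges would have no outside stabilisation. The forecaster reasoned that their closeness in the cyclic arrangement should limit the penalty. The forecaster also expected some cost from the trisubstituted enamine in its six-membered ring. For the geometry, the forecaster expected the C1-C11 bond to be advanced but incomplete. The H2-O2 bond should be clearly stretched. The forecaster reasoned that N4 would be a good base, so the transfer should be substantial at the transition state.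

The source of both energies and geometries is a neural network potential named OrbMol v2. The measure is gas-phase free energy (Grimme's treatment of low modes, at 298 K and 1 atm), from the partners' complex. The calculation assigns the step a reaction energy of 4.6 kcal/mol between the two end minima. The transition state of the step carries a barrier that comes to 17.4 kcal/mol. The blind forecast of 13.0 kcal/mol for the barrier lies 4.4 kcal/mol under the calculated value. The start is one located arrangement of the partners, in one conformer, which need not be the lowest.

Now the geometry. The bond orders are of Wiberg's kind, taken from GFN2-xTB. Between the two carbons the saddle point shows a C1-C11 bond order of 0.30 at the saddle and a C1-C11 distance of 2.25 Å at the transition state. The forecast of 2.10 Å for C1-C11 is 0.15 Å shorter than the calculated value. In the product this new bond has C1-C11 of length 1.60 Å at the product end of the path.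

Around C5 the transition state has a C5-C11 bond order of 1.37 in the transition structure and an N9-C5 bond order of 1.37. The imine pair of the substrate shows an N4-C1 bond order of 1.38, and the acid group shows an O2-C7 bond order of 1.42.

On the nitrogen side, the saddle point has an N4-H2 bond order of 0.80 and an N4-H2 distance of 1.05 Å in the transition state. The product has N4-H2 measuring 1.02 Å at the product end.

The oxygen side remains. The reactant has H2-O2 of length 0.97 Å in the path's first minimum. The saddle point has an H2-O2 bond order of 0.09 in the transition structure and an H2-O2 distance of 1.64 Å at the saddle. The forecast of 1.25 Å for H2-O2 is 0.39 Å shorter than the calculated value. The potential imitates ωB97M-V/def2-TZVPD. To agree with DFT on similar steps, the energy of the saddle point was lowered by three tenths of a kcal/mol.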